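Let us put the reactant on the board, `[H]/[N:6]=[C:3](\OC)[CH2:9][CH:4](C)[CH3:7]`, and read what sits where. C3 is the imidate carbon: it carries a double bond to N6, a methoxy group, and the methylene C9. N6 bears one hydrogen of its own. C9 is joined to C4, a carbon with one hydrogen and two methyl groups, and one of those methyl groups is C7 with the hydrogen we call H7. On the product side we have propene, `C[CH:4]=[CH2:7]`, and the amino enol ether `CO[C:3]([NH2:6])=[CH2:9]`.

So the bookkeeping goes like this. N6-H7 forms. C7-H7 breaks, and C4-C9 breaks. C4-C7 rises to a double bond, C9-C3 rises to a double bond, and C3-N6 drops to a single bond. The reacting atoms N6, C3, C9, C4, C7 and H7 form a ring of six atoms at the transition state.

What would we say with no computer at hand? A forecaster who saw only these structures reasoned that the hydrogen and the pi bonds would shift around this ring in one motion, so the path should run in one stage. The forecaster thought that the methoxy group would make N6 a better taker of the hydrogen as the double bond shifts away from it. It mistook the carbon-carbon single bond for the strongest thing that has to give way, though C7-H7 is in fact stronger, and so it reasoned that C7-H7 should change before C4-C9. The forecaster judged that cutting such a bond in a neutral molecule would be costly, and it expected the nitrogen and the methoxy group to take something off that cost. The saddle point was expected to be central between the two ends.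

Now we walk the path. Two conventions, so that we all speak of the same quantities: the bond orders are of Wiberg's kind, in the IAO basis and the charges are IAO charges; and barriers are counted from the minimum at the reactant end of the path; unless something else is named they are given in electronic energy, in the gas phase, at B3LYP-D3(BJ)/def2-SVP.

We look at the top region, with an eye on where H7 stands between C7 and N6 and on what remains of the link from C4 to C9: at 51% of the stretch of the path in which the bonds change the electronic energy at B3LYP-D3(BJ)/def2-SVP in the gas phase is 50.3 kcal/mol above the minimum at the reactant end of the path, with N6-H7 at 1.24 Å (bond order 0.51), C7-H7 at 1.46 Å (0.39), C4-C9 at 2.09 Å (0.51). Where exactly is the saddle point? The answer from the calculation is that the transition state comes at 52% of the stretch of the path in which the bonds change. On its position: the blind forecast that the transition state would be central holds: judged by how far the bond changes have come, the transition state is central.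

How do the two bonds to H7 compare there? We find that at the transition state, C7-H7 and N6-H7 are about equally far along. Turning to the sequence of the two breaking bonds, the blind forecast that C7-H7 would change before C4-C9 along the path has the numbers leaning for it: the bond orders in the top region put C7-H7 ahead, though the lead is not wide enough on every measure for a firm call.

Next we go to the product end and ask where the two fragments stand relative to each other and how the new bond on nitrogen looks: at 99% of the stretch of the path in which the bonds change the electronic energy at B3LYP-D3(BJ)/def2-SVP in the gas phase is 36.1 kcal/mol above the minimum at the reactant end of the path, with N6-H7 at 1.03 Å (bond order 0.86), C7-H7 at 2.02 Å (0.05), C4-C9 at 2.56 Å (0.08). The blind forecast that the path would run in one stage holds: the path has a single stage.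

What remains is the height of the pass. The path itself has a barrier in electronic energy above the minimum at the reactant end of the path at B3LYP-D3(BJ)/def2-SVP in the gas phase that comes to 50.5 kcal/mol. A single-point energy on the same geometries yields a barrier in electronic energy above the minimum at the reactant end of the path at ωB97M-V/def2-TZVP//B3LYP-D3(BJ)/def2-SVP in the gas phase that comes to 56.8 kcal/mol. As for the height, the blind forecast of 42.0 kcal/mol for the barrier in electronic energy above the minimum at the reactant end of the path at B3LYP-D3(BJ)/def2-SVP in the gas phase lies 8.5 kcal/mol under the calculated value.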